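`CC/[N:7]=[C:5](\C)[O:8][C:4](=O)c1ccccc1Cl`

What does the group on C4 do to the migration of that carbon from O8 to N7? The 2-chlorophenyl member runs as `CC/[N:7]=[C:5](\C)[O:8][C:4](=O)c1ccccc1Cl>>CC[N:7]([C:5](C)=[O:8])[C:4](=O)c1ccccc1Cl`. The cyclobutyl member carries a cyclobutane ring in place of the chlorinated benzene ring and goes from `CC/[N:7]=[C:5](\C)[O:8][C:4](=O)C1CCC1` to `CC[N:7]([C:5](C)=[O:8])[C:4](=O)C1CCC1`. The ethyl group on N7 and the methyl group on C5 stay as they are, and the two reactions differ in the group on C4 and in nothing else. In each member, N7-C4 forms and O8-C4 breaks in the same step, while C5-O8 rises to a double bond and C5-N7 drops to a single bond. The exchanged group therefore sits directly on an atom that changes partners: C4 is bonded to O8 at the start and to N7 at the end. How high is the barrier with each group? What has the exchange done at the saddle point to the bond arriving at C4, and to the bond leaving it? Where does each reaction end?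

The level is ωB97M-V/def2-TZVP//B3LYP-D3(BJ)/def2-SVP in the gas phase, the energies are given in electronic energy and a barrier is counted from the reactant at its lowest located minimum, unless something else is named. In the calculation, from the 2-chlorophenyl member to the cyclobutyl member the barrier in electronic energy above the reactant at its lowest located minimum at ωB97M-V/def2-TZVP//B3LYP-D3(BJ)/def2-SVP in the gas phase goes up by 1.1 kcal/mol, from 17.9 kcal/mol to 19.0 kcal/mol. Next come the two saddle points. By bond order is meant the Wiberg bond order in the IAO basis, at B3LYP-D3(BJ)/def2-SVP. How close has the incoming N7 come to C4? Here, N7-C4 at the transition state of the 2-chlorophenyl member, 1.86 Å, is shorter than that bond at the transition state of the cyclobutyl member, 1.90 Å. What of O8-C4, the breaking bond, and of how evenly the two bonds change? For these, the two members are about the same in the O8-C4 distance, the mean share of their change in bond order that the two forming and breaking bonds have made and the synchronicity, all at the transition state. As to the position on the path, the transition state is central in both members. The end of the step remains: each product has N7 bonded to both C4 and C5, and both of these are carbonyl carbons. For the reaction energies, the reaction energy in electronic energy between the reactant and the product, each at its lowest located minimum at ωB97M-V/def2-TZVP//B3LYP-D3(BJ)/def2-SVP in the gas phase for the 2-chlorophenyl member, -17.8 kcal/mol, is lower than that for the cyclobutyl member, -16.5 kcal/mol. The barrier can also be taken at the level of the geometry optimisation: the barrier in electronic energy above the reactant at its lowest located minimum at B3LYP-D3(BJ)/def2-SVP in the gas phase for the 2-chlorophenyl member, 16.4 kcal/mol, and that for the cyclobutyl member, 17.1 kcal/mol, are about the same.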